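`C[Si:6](C)(C)[N:8](CC#N)[CH:2]=[O:1]`

Si6-O1 and Si6-N8 are the bonds to watch in `C[Si:6](C)(C)[N:8](CC#N)[CH:2]=[O:1]>>C[Si:6](C)(C)[O:1]/[CH:2]=[N:8]/CC#N`: which one has to be made, and which one broken? The step drawn here, read from left to right, is a 1,3-shift of a silyl group from nitrogen to oxygen. The answer, then: Si6-O1 forms and Si6-N8 breaks. What are you looking at on the left? A formamide whose nitrogen, N8, bears three substituents: the trimethylsilyl group through Si6, a cyanomethyl group, and the formyl carbon C2. C2 carries one hydrogen and a double bond to O1, and O1 has C2 as its only partner. Is there a ring or a formal charge to keep in mind? You will find neither, on either side: both molecules are open chains and neutral. And what stands on the right? The trimethylsilyl group now sits on O1, which has two neighbours, Si6 and C2. C2-O1 drops to a single bond. N8-C2 rises to a double bond. That leaves N8 with two neighbours of its own, C2 and the methylene carbon of the cyanomethyl group.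

Both levels are run on one set of geometries, from B3LYP-D3(BJ)/def2-SVP; the comparison is of electronic energies in the gas phase; by reaction energy is meant the difference between the reactant and the product, each at its lowest located minimum. This step's reaction energy is 0.9 kcal/mol at B3LYP/def2-SVP and 4.1 kcal/mol at B3LYP-D3(BJ)/def2-SVP: the reaction energy shifts by +3.2 kcal/mol. Among the 198 steps counted for this class, the shift has its median at +1.9 kcal/mol; +1.0 kcal/mol to +3.6 kcal/mol holds eight of ten; this step, one of those counted, lies inside that span. On a further step of the class, its reaction energy at B3LYP/def2-SVP plus 1.9 kcal/mol stands for the one at B3LYP-D3(BJ)/def2-SVP, usually to within 1.7 kcal/mol (how far the span above reaches from its median); it is the shift's spread that the margin measures: how near either level comes to the true value is another matter. For this step the rule yields 0.9 kcal/mol plus 1.9 kcal/mol, that is 2.8 kcal/mol, against 4.1 kcal/mol at B3LYP-D3(BJ)/def2-SVP; 1.3 kcal/mol apart, inside the margin.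

How often such an estimate holds was counted on some computed cases of the class; for further cases it may hold less often.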